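`CC(=O)[C:7](C)=[N+:1]=[N-:9].C[CH:5]=[S:2]`

The bonds change in a ring of five reacting atoms at the saddle point, C7, N1, N9, C5 and S2, and the step that builds it is drawn as `CC(=O)[C:7](C)=[N+:1]=[N-:9].C[CH:5]=[S:2]>>CC(=O)[C@:7]1(C)[N:1]=[N:9][C@H:5](C)[S:2]1`. The step drawn here, read from left to right, is a 1,3-dipolar cycloaddition of a diazo compound to a thiocarbonyl group. What can a sceptic read off the drawing alone? C7 carries a methyl group and an acetyl group, and C5 carries a methyl group and one hydrogen. Two bonds form, C7-S2 and N9-C5. S2-C5 drops to a single bond, and so does C7-N1. The transition state is s-cis: the non-reacting carbonyl group on C7 has its oxygen on the same side of its bond to C7 as the double bond C7-N1.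

What has to be known before any barrier is quoted? First, where the structures come from. The saddle point and the minima on both sides were optimised at B3LYP-D3(BJ)/def2-SVP, and every other level here is a single point on those geometries. Two questions stay open. How high is the barrier, and what does the reaction energy come to? And how far does each number differ from one level to the next?

Unless something else is named, barriers are counted from the separated molecules and given in electronic energy, in the gas phase, at B3LYP-D3(BJ)/def2-SVP. The starting pair from the calculation is a barrier that comes to 2.7 kcal/mol above the separated molecules, in electronic energy at B3LYP-D3(BJ)/def2-SVP in the gas phase, and beside it stands a -25.2 kcal/mol reaction energy between the separate, relaxed molecules of the two sides, in electronic energy at B3LYP-D3(BJ)/def2-SVP in the gas phase.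

What happens if only the basis set is exchanged? That level yields a barrier that comes to 2.8 kcal/mol above the separated molecules, in electronic energy at B3LYP-D3(BJ)/6-31G(d)//B3LYP-D3(BJ)/def2-SVP in the gas phase, alongside a -26.7 kcal/mol reaction energy between the separate, relaxed molecules of the two sides, in electronic energy at B3LYP-D3(BJ)/6-31G(d)//B3LYP-D3(BJ)/def2-SVP in the gas phase. With B3LYP-D3(BJ)/def2-SVP as the reference, B3LYP-D3(BJ)/6-31G(d)//B3LYP-D3(BJ)/def2-SVP moves the barrier, counted from the separated molecules, by no more than 0.1 kcal/mol, in electronic energy in the gas phase: the two values count as about the same.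

The next level to check is the same one without its dispersion term. Here stand a barrier that comes to 11.3 kcal/mol above the separated molecules, in electronic energy at B3LYP/6-31G(d)//B3LYP-D3(BJ)/def2-SVP in the gas phase and a -18.3 kcal/mol reaction energy between the separate, relaxed molecules of the two sides, in electronic energy at B3LYP/6-31G(d)//B3LYP-D3(BJ)/def2-SVP in the gas phase. With B3LYP-D3(BJ)/def2-SVP as the reference, B3LYP/6-31G(d)//B3LYP-D3(BJ)/def2-SVP gives a barrier, counted from the separated molecules, that is 8.6 kcal/mol higher, in electronic energy in the gas phase.

What do two levels with another functional and another basis set give? The first of them yields a barrier that comes to 4.0 kcal/mol above the separated molecules, in electronic energy at PBE0-D3(BJ)/def2-TZVP//B3LYP-D3(BJ)/def2-SVP in the gas phase, alongside a -30.2 kcal/mol reaction energy between the separate, relaxed molecules of the two sides, in electronic energy at PBE0-D3(BJ)/def2-TZVP//B3LYP-D3(BJ)/def2-SVP in the gas phase. With B3LYP-D3(BJ)/def2-SVP as the reference, PBE0-D3(BJ)/def2-TZVP//B3LYP-D3(BJ)/def2-SVP gives a barrier, counted from the separated molecules, that is 1.3 kcal/mol higher, in electronic energy in the gas phase. The second yields a barrier that comes to 6.6 kcal/mol above the separated molecules, in electronic energy at M06-2X/def2-TZVP//B3LYP-D3(BJ)/def2-SVP in the gas phase, alongside a -28.0 kcal/mol reaction energy between the separate, relaxed molecules of the two sides, in electronic energy at M06-2X/def2-TZVP//B3LYP-D3(BJ)/def2-SVP in the gas phase. With B3LYP-D3(BJ)/def2-SVP as the reference, M06-2X/def2-TZVP//B3LYP-D3(BJ)/def2-SVP gives a barrier, counted from the separated molecules, that is 3.9 kcal/mol higher, in electronic energy in the gas phase.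

One level remains to be asked, and it shares its basis set with the level of the geometry. Its answer is a barrier that comes to 5.9 kcal/mol above the separated molecules, in electronic energy at ωB97X-D/def2-SVP//B3LYP-D3(BJ)/def2-SVP in the gas phase, alongside a -30.1 kcal/mol reaction energy between the separate, relaxed molecules of the two sides, in electronic energy at ωB97X-D/def2-SVP//B3LYP-D3(BJ)/def2-SVP in the gas phase. With B3LYP-D3(BJ)/def2-SVP as the reference, ωB97X-D/def2-SVP//B3LYP-D3(BJ)/def2-SVP gives a barrier, counted from the separated molecules, that is 3.2 kcal/mol higher, in electronic energy in the gas phase.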